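`FC(F)[C:5]#[N+:2][S-:3].FC(F)(F)[C:1]#[CH:9]`

Two bonds have to be made in this step, C5-C1 and S3-C9, and none has to break. C5-N2 and C1-C9 are triple bonds as drawn, and both stay on as bonds of the new ring. You can follow the labels in the difluoromethyl reaction: `FC(F)[C:5]#[N+:2][S-:3].FC(F)(F)[C:1]#[CH:9]>>FC(F)[c:5]1[n:2][s:3][cH:9][c:1]1C(F)(F)F`.

Now, what has been changed between the two reactions? The partner, `[CH:9]#[C:1]C(F)(F)F`, is the same in both. The change is the group on C5: difluoromethyl in `FC(F)[C:5]#[N+:2][S-:3]`, 2-fluorophenyl in `Fc1ccccc1[C:5]#[N+:2][S-:3]`. And where does that group sit? Directly on a reacting atom, one that gains a bond: C5 is one end of the new bond C5-C1.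

That leaves you with some open questions. What does the swap do to the barrier? Does the bond at C5 respond, or the one at the other end of the reacting unit? Do the two new bonds keep pace with each other?

Take the barrier. Unless something else is named, an energy here is an electronic energy at ωB97M-V/def2-TZVP on geometries from B3LYP-D3(BJ)/def2-SVP in the gas phase, and a barrier is counted from the separated molecules. Comparing the two members, the barrier in electronic energy above the separated molecules at ωB97M-V/def2-TZVP//B3LYP-D3(BJ)/def2-SVP in the gas phase of the difluoromethyl member lies 1.1 kcal/mol below that of the 2-fluorophenyl member.

Now look at the two transition states, one bond at a time. Bond orders are Wiberg bond orders in the IAO basis, at B3LYP-D3(BJ)/def2-SVP. What is the length of C5-C1, the bond that starts at the carbon carrying the group? The optimised structures have C5-C1 at 2.38 Å at the transition state of the difluoromethyl member, and beside it C5-C1 at 2.41 Å at the transition state of the 2-fluorophenyl member. And S3-C9, the other new bond? S3-C9 at the transition state of the 2-fluorophenyl member, 2.61 Å, is shorter than that bond at the transition state of the difluoromethyl member, 2.73 Å.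

How do the two new bonds compare in the difluoromethyl member? S3-C9 and C5-C1 are about equally far along at the transition state of the difluoromethyl member. How evenly do they change across the pair? The synchronicity at the transition state of the difluoromethyl member, 0.95, is larger than that at the transition state of the 2-fluorophenyl member, 0.84. And how far have they come on average? The mean share of their change in bond order that the two forming bonds have made at the transition state of the 2-fluorophenyl member, 19%, and that at the transition state of the difluoromethyl member, 17%, are about the same, and the transition state is early in both members.

Both reactions end in the same kind of ring, with the trifluoromethyl group on C1 and the varied group on C5. What about the energy at the end of the step? The reaction energy in electronic energy between the separate, relaxed molecules of the two sides at ωB97M-V/def2-TZVP//B3LYP-D3(BJ)/def2-SVP in the gas phase for the difluoromethyl member, -100.2 kcal/mol, is lower than that for the 2-fluorophenyl member, -91.6 kcal/mol.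

Set the barrier gap from earlier against this comparison: the barrier in electronic energy above the separated molecules at B3LYP-D3(BJ)/def2-SVP in the gas phase for the difluoromethyl member, 1.2 kcal/mol, is lower than that for the 2-fluorophenyl member, 2.8 kcal/mol.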